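Let us put on the board only what the forecaster could see. It had the two reactants, `[CH2:1]=[CH2:8]` and `NO[CH:7]([OH:9])[C:3](=O)O`, the two products, `O=[C:3](O)[CH2:8][CH3:1]` and `NO[CH:7]=[O:9]`, and the roster of bonds that change. It had no geometry, no energy and no bond order.

We read the drawings ourselves before we go on. In the reactants H9 sits on O9, O9 sits on C7, and C7 carries the carboxyl carbon C3. In the products the former H9 is on C1 and C3 is on C8. So C1-H9 forms, C8-C3 forms, H9-O9 breaks and C3-C7 breaks. C7-O9 rises to a double bond, and C8-C1 drops to a single bond. The reacting atoms form a ring of six atoms at the transition state.

Now the forecaster's reasoning. The forecaster pictured an ene-type group transfer, with the hydroxyl hydrogen where an allylic hydrogen would usually sit. It reasoned that the two oxygen substituents on C7 should push toward the breaking bond, and that the new carbonyl group should pull the reaction toward the products. The forecaster argued that an alkene without any activating group should be a reluctant partner. It thought the cost would lie in stretching a carbon-carbon single bond while the new bonds would still be weak. The barrier it guessed came from weighing these two sides. For the geometry, the forecaster expected the hydrogen to sit roughly between O9 and C1, and it expected C3-C7 to be clearly stretched beyond a normal single bond. The forecaster judged that the pull toward the products and the difficulty of the ring should offset each other, so that the transition state would be central.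

The RGD1 data set reports no path followed from this saddle point at a DFT level; it assigned the saddle point to this reaction with a trained classifier. The saddle point and the energies are the set's: electronic energies at B3LYP-D3/TZVP in the gas phase, each side as the set optimised it, each molecule on its own. Ours, at B3LYP-D3(BJ)/def2-SVP on the set's geometries, are the bond orders (Wiberg, IAO basis) and the IAO charges.

We begin with the hydrogen. The optimised saddle point has C1-H9 measuring 1.29 Å at the transition state. On that distance, the forecast of 1.45 Å for C1-H9 was 0.16 Å too long. Its other contact appears as H9-O9 measuring 1.30 Å, and the bond orders there are a bond order of 0.49 for C1-H9 and a bond order of 0.37 for H9-O9.

Next the carbon skeleton. In the same structure we find C3-C7 measuring 1.93 Å. The forecast of 2.10 Å for C3-C7 was 0.17 Å too long. The new carbon-carbon contact shows up as C8-C3 measuring 2.11 Å. For the two bond orders on this side of the ring we have a bond order of 0.48 for C3-C7 and a bond order of 0.38 for C8-C3. The two bonds that only change their order come with a bond order of 1.34 for C7-O9 and a bond order of 1.37 for C8-C1.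

How far has each bond come? On the hydrogen transfer: C1-H9 has made 51% of its change in bond order, and H9-O9 has made 56% of its change in bond order. For the carbon pair: C3-C7 has made 46% of its change in bond order, and C8-C3 has made 39% of its change in bond order. Across the ring, the four forming and breaking bonds have made 48% of their change in bond order on average, and the calculation attaches a synchronicity of 0.93 at the transition state. As to where the saddle point lies between the two sides, the blind forecast that the transition state would be central holds: this is a central transition state.

That leaves the energies. The reaction as a whole comes with a -30.2 kcal/mol reaction energy. The way back faces a reverse barrier of 82.2 kcal/mol above the separate products. In the forward direction the data set has a barrier above the separate reactants that comes to 52.0 kcal/mol. For this height, the blind forecast of 35.0 kcal/mol for the barrier was 17.0 kcal/mol too low. A second calculation, at the more reliable ωB97M-V/def2-TZVP//B3LYP-D3(BJ)/def2-SVP and with each molecule at its lowest located minimum, gives this step a forward barrier of 61.1 kcal/mol.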